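`[BH3-:7][NH3+:5].FC(F)[C:1](c1ccccc1Cl)=[O:9]>>[BH2:7][NH2:5].FC(F)[C@H:1](c1ccccc1Cl)[OH:9]`

`[BH3-:7][NH3+:5].COc1ccccc1[C:1](C(F)F)=[O:9]>>[BH2:7][NH2:5].COc1ccccc1[C@@H:1](C(F)F)[OH:9]`

The pair shown is made of two reactions of a single class: from left to right as drawn, a transfer of two hydrogens from an amine borane to a carbonyl group each time.

Same in both members: the amine borane on the left-hand side, with B7 bonded to N5, H7 on B7 and H5 on N5. Its partner on that side is a ketone: C1 is double-bonded to O9 and carries a difluoromethyl group and a substituted benzene ring. The right-hand side holds two molecules. One is the boron-nitrogen molecule, with two hydrogens on B7 and two on N5. The other is a secondary alcohol, in which C1 carries the former H7, O9 with the former H5 on it, the difluoromethyl group and the same ring.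

Bookkeeping, once for both members. The right-hand side has two bonds that the left-hand side lacks: H5-O9 and H7-C1. Two bonds of the left-hand side are gone: H5-N5 and B7-H7. C1-O9 drops to a single bond.

Now the one thing that is changed: the ring on C1. The 2-chlorophenyl member has a chlorine atom on it, and the 2-methoxyphenyl member has a methoxy group in that same position. On both sides of each reaction the ring is attached directly to C1, an atom whose bonds change. The chlorine atom or the methoxy group stands further off, on the ring carbon next to the one bonded to C1, and its first atom is three bonds from C1.

The structures of reactants and products were optimised once, at B3LYP-D3(BJ)/def2-SVP, and their harmonic frequencies come from that level too; either member's reaction energy is a difference between the separate, relaxed molecules of the two sides: right-hand side less left-hand side; which member has the lower, that is the more negative, reaction energy is said only for differences above 1.0 kcal/mol; the reaction energies compared come from the single level B3LYP-D3(BJ)/def2-SVP, for the gas phase; the zero-point-corrected energy of a molecule is its electronic energy together with what its harmonic vibrations hold at absolute zero.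

Taken in electronic energy, the reaction energy is -27.6 kcal/mol in the 2-chlorophenyl member's case and -25.3 kcal/mol in the 2-methoxyphenyl member's; the two differ by 2.3 kcal/mol, with the 2-chlorophenyl member the lower.

The 2-chlorophenyl member has a reaction energy of -26.2 kcal/mol in the zero-point-corrected energy, the 2-methoxyphenyl member one of -23.9 kcal/mol; the two differ by 2.3 kcal/mol, with the 2-chlorophenyl member the lower.

The 2-methoxyphenyl member's reaction energy less the 2-chlorophenyl member's equals the energy of an exchange on paper, in which the 2-methoxyphenyl member's reaction runs forwards and the 2-chlorophenyl member's backwards.

As the kind of energy changes, the 2-chlorophenyl member's reaction energy shifts by +1.4 kcal/mol, the 2-methoxyphenyl member's by +1.4 kcal/mol; the difference is +2.3 kcal/mol both times: unchanged to the tenth.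

The count for this class covers 271 pairs built from 249 reactions: 0.2 kcal/mol is the median size of a difference's change, 1.5 kcal/mol that of a reaction energy's shift; in eight pairs out of ten the change is 0.4 kcal/mol or less; a lower member is named in electronic energy in 198 pairs; in the zero-point-corrected energy that member stays lower in 186, gives way in none, and the call is too close in 12; this pair was itself counted.

Looking ahead to the next pair of this class, the difference in electronic energy is kept as the estimate in the zero-point-corrected energy, with 0.4 kcal/mol either way covering eight cases out of ten; in 186 of the 198 ranked pairs the lower member stays the same; single reaction energies are shifted at least twice as much, 1.5 kcal/mol against 0.2 kcal/mol in the median; whether the harmonic treatment is right in itself, these counts do not say.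

In this pair the difference is the same to the tenth at both settings, within the rule's 0.4 kcal/mol; the 2-chlorophenyl member stays the lower member, in electronic energy and in the zero-point-corrected energy.

How often such an estimate holds was counted on some computed cases of the class; for further cases it may hold less often.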